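How much of the two carbon-sulfur bonds still stands at the transition state?

The step as drawn is `COC(=O)O[C:7]1=[CH:4][CH2:3][S:5](=O)(=O)[C:1]1(C)C>>COC(=O)O[C:7]([CH:4]=[CH2:3])=[C:1](C)C.O=[S:5]=O`.

As drawn, from left to right, this step is a cheletropic loss of sulfur dioxide from a 3-sulfolene to a diene.

The reactant holds a five-membered ring. Going round it, S5 is bonded to C1 and C3 and carries two oxygens; C3 is a methylene joined to C4, and C4 is doubly bonded to C7, which carries the carbonate oxygen and closes the ring through C1. C1 bears two methyl groups. C3-S5 and C1-S5 break. C3-C4 rises to a double bond, C7-C1 rises to a double bond, and C4-C7 drops to a single bond.

One carbon on sulfur carries two methyl groups and the other two hydrogens. Do the two bonds stretch by the same amount on the way to the top of the path? The optimised ring starts with C3-S5 at 1.84 Å at the reactant end of the path and C1-S5 at 1.90 Å. The saddle point, with a single imaginary frequency of 277i cm-1, has lengths of 2.43 Å for C3-S5 and 2.29 Å for C1-S5 at the transition state.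

Lengths leave open how much bonding remains. In what comes next, the charges are IAO charges and the bond orders are of Wiberg's kind, in the IAO basis, at B3LYP-D3(BJ)/def2-SVP. The calculation finds C3-S5 with a bond order of 0.29 at the transition state and C1-S5 with a bond order of 0.34. In terms of progress, C3-S5 has made 62% of its change in bond order, and C1-S5 has made 54% of its change in bond order.

Where does this point lie between the ring and the separated products? On average the two breaking bonds stand at 58% of their change in bond order at the transition state, and the transition state is central. The carbon frame at this point has C3-C4 with a bond order of 1.43 at the transition state, C7-C1 with a bond order of 1.26 and C4-C7 with a bond order of 1.45.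

Which atoms take up the electrons of the stretching bonds? S5 has 1.88 e on S5 at the reactant end of the path, then 1.48 e on S5 at the transition state. C3 has -0.43 e on C3 at the reactant end of the path, then -0.31 e on C3 at the transition state. C1 has -0.13 e on C1 at the reactant end of the path, then -0.02 e on C1 at the transition state.

How high is the climb to this structure? The setting, unless another is named: electronic energy, ωB97M-V/def2-TZVP//B3LYP-D3(BJ)/def2-SVP, the gas phase, with a barrier measured from the minimum at the reactant end of the path. The calculation arrives at a barrier that comes to 33.4 kcal/mol in electronic energy above the minimum at the reactant end of the path at ωB97M-V/def2-TZVP//B3LYP-D3(BJ)/def2-SVP in the gas phase.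

And where does the step end? The diene and the departed sulfur dioxide stand at a 10.9 kcal/mol reaction energy in electronic energy between the minima at the two ends of the path at ωB97M-V/def2-TZVP//B3LYP-D3(BJ)/def2-SVP in the gas phase.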